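What strikes the eye on seeing `C[C@H:3]1[CH:2]=[C:4](c2ccc(C(F)(F)F)cc2)[CH2:9][C:5](=O)[O:6]1>>C/[CH:3]=[CH:2]/[C:4](c1ccc(C(F)(F)F)cc1)=[CH2:9].O=[C:5]=[O:6]` is a six-membered unsaturated lactone ring that opens and gives up carbon dioxide. The ring runs through C3, C2, C4, C9, C5 and O6 and closes back on C3. C5 carries the carbonyl oxygen and is bonded to both O6 and C9. C3 bears a methyl group, and C4 bears an aryl ring with a trifluoromethyl group para to the point of attachment. The one double bond of the ring joins C2 and C4. On the right of the arrow, the chain C9, C4, C2, C3 is a diene: C9 is a terminal methylene, C2 and C3 share an internal double bond, the methyl group stands on C3 and the aryl ring stays on C4. Carbon dioxide takes away C5, O6 and the carbonyl oxygen, and the diene keeps the other four ring atoms. Two bonds break, C9-C5 and C3-O6. C9-C4 and C2-C3 rise to double bonds, O6-C5 rises to a double bond, and C4-C2 drops to a single bond. The step drawn here, read from left to right, is a retro-hetero-Diels-Alder loss of carbon dioxide from a 3,6-dihydro-2-pyranone to a diene.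

The forecaster reasoned that six electrons would move in a cyclic array around the ring. The forecaster expected the barrier to rest mainly on the intrinsic cost of this ring cleavage. Conjugation with the aryl ring was expected to develop along the path. The methyl group on C3 should help the allylic character growing at that carbon. The electron-poor aryl ring should slightly weaken the push of the alkene toward C3-O6. The forecaster concluded that these group effects should stay small beside the intrinsic cost, and that the step should be accessible yet not easy. The forecaster reasoned that C3-O6 should be the weaker of the two breaking bonds, and that its cleavage should bring allylic stabilization. C3-O6 was expected to stretch the further of the two, and C9-C5 should stretch less. The forecaster assumed that both bonds should be clearly elongated, and it concluded that the transition state should be central.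

The height of the climb is the first thing to settle. For all that concerns it, barriers are counted from the reactant at its lowest located minimum; unless something else is named they are given in electronic energy, in the gas phase, at ωB97M-V/def2-TZVP//B3LYP-D3(BJ)/def2-SVP. Five methods can be set side by side on the same optimised structures: the barrier in electronic energy above the reactant at its lowest located minimum in the gas phase, always with the saddle point and the minima on both sides as optimised at B3LYP-D3(BJ)/def2-SVP, comes to 32.7 kcal/mol at B3LYP-D3(BJ)/def2-SVP, 40.0 kcal/mol at M06-2X/def2-TZVP, 35.2 kcal/mol at PBE0-D3(BJ)/def2-TZVP, 37.4 kcal/mol at ωB97X-D/def2-TZVP and 38.3 kcal/mol at ωB97M-V/def2-TZVP. The blind forecast of 34.0 kcal/mol for the barrier in electronic energy above the reactant at its lowest located minimum at ωB97M-V/def2-TZVP//B3LYP-D3(BJ)/def2-SVP in the gas phase was 4.3 kcal/mol too low.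

The balance of the whole step comes next, and the calculation sets it at a 3.3 kcal/mol reaction energy in electronic energy between the separate, relaxed molecules of the two sides at ωB97M-V/def2-TZVP//B3LYP-D3(BJ)/def2-SVP in the gas phase. The surrounding medium is the next question to ask of the climb. Going from the gas phase to a conductor-like polarizable continuum model of acetonitrile at B3LYP-D3(BJ)/def2-SVP, in electronic energy, lowers the barrier, counted from the reactant at its lowest located minimum, by 2.3 kcal/mol. For the other solvent, going from the gas phase to a conductor-like polarizable continuum model of toluene at B3LYP-D3(BJ)/def2-SVP, in electronic energy, lowers the barrier, counted from the reactant at its lowest located minimum, by 1.1 kcal/mol.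

The geometry of the two breaking bonds is the next matter. The optimised structures have C9-C5 at 1.52 Å at the reactant end of the path and C9-C5 at 1.70 Å at the transition state. The forecast of 1.95 Å for C9-C5 was 0.25 Å too long. The ring's carbon-oxygen bond shows C3-O6 at 1.44 Å at the reactant end of the path and C3-O6 at 2.25 Å at the transition state. The forecast of 2.05 Å for C3-O6 was 0.20 Å too short.

Distances alone leave the electrons out of the account. For these, bond orders are Wiberg bond orders in the IAO basis and charges are IAO charges, at B3LYP-D3(BJ)/def2-SVP. The two breaking bonds carry a C9-C5 bond order of 0.69 at the transition state and a C3-O6 bond order of 0.24. The bonds bound for double bonds show a C9-C4 bond order of 1.20, a C2-C3 bond order of 1.46 and an O6-C5 bond order of 1.49. Beside them stands a C4-C2 bond order of 1.40. The ring oxygen that leaves with the carbonyl carbon has a charge of -0.34 e on O6 at the reactant end of the path and a charge of -0.47 e on O6 at the transition state. The ring carbon that it parts from has a charge of 0.10 e on C3 at the reactant end of the path and a charge of 0.07 e on C3 at the transition state.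

There remains the question of how far each bond has come. C9-C5 stands at 28% of its change in bond order, and C3-O6 stands at 73% of its change in bond order. Along the path C9-C5 lags behind C3-O6. Along the path the bonds change in one stage. On average the two breaking bonds stand at 51% of their change in bond order at the transition state. The blind forecast that the transition state would be central holds: the saddle point is central.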